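How high is the barrier when `O=[C:5]=[CH:7]Br` meets `CCC[CH:1]=[O:8]`, and what does that one number mean?

Start with the drawing. C7 carries the bromine and a hydrogen, and its neighbour C5 carries the ketene oxygen. On the other partner, C1 bears the propyl chain and a hydrogen, and it is double-bonded to O8. Two bonds form, C7-C1 and C5-O8. C7-C5 drops to a single bond, and so does C1-O8. The product, `CCC[C@H]1OC(=O)[C@@H]1Br`, is drawn with a four-membered ring.

The forecaster pictured O8 reaching C5 and the C7-C1 bond closing later. The forecaster reasoned that the transition state would carry considerable charge separation and that this separation would be poorly stabilised here. It reasoned that the bromine on C7 should help somewhat and that the propyl chain on C1 should slightly disfavour attack there. The forecaster judged that the barrier should be of the size usual for uncatalysed ketene-aldehyde cyclisations. The forecaster argued that two strong new bonds replacing two pi bonds should release much energy and that the four-membered ring and a supposed loss of cumulene stabilisation should take part of it back, but it was mistaken about the cumulene, since trading a ketene's cumulated double bonds for an ester adds to the energy released. It concluded that the step should run downhill on balance.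

For what comes next, the level is ωB97M-V/def2-TZVP//B3LYP-D3(BJ)/def2-SVP in the gas phase and the energies are given in electronic energy, unless something else is named; a barrier is counted from the separated molecules. The calculation gives an 18.7 kcal/mol barrier in electronic energy above the separated molecules at ωB97M-V/def2-TZVP//B3LYP-D3(BJ)/def2-SVP in the gas phase. The blind forecast of 30.0 kcal/mol for the barrier in electronic energy above the separated molecules at ωB97M-V/def2-TZVP//B3LYP-D3(BJ)/def2-SVP in the gas phase lies 11.3 kcal/mol over the calculated value.

Now the far end of the path. Passing from the reactants to the ring, the step has a reaction energy of -36.8 kcal/mol in electronic energy between the separate, relaxed molecules of the two sides at ωB97M-V/def2-TZVP//B3LYP-D3(BJ)/def2-SVP in the gas phase. The blind forecast of -18.0 kcal/mol for the reaction energy in electronic energy between the separate, relaxed molecules of the two sides at ωB97M-V/def2-TZVP//B3LYP-D3(BJ)/def2-SVP in the gas phase lies 18.8 kcal/mol over the calculated value.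

Next, the zero of the count. The two partners can also be counted from the complex they form, and from that minimum the calculation has a 23.6 kcal/mol barrier in electronic energy above the complex of the two partners at ωB97M-V/def2-TZVP//B3LYP-D3(BJ)/def2-SVP in the gas phase. The gap between the two zeros can be read at the geometry's own method too. Counted from the complex of the two partners the barrier in electronic energy at B3LYP-D3(BJ)/def2-SVP in the gas phase is 6.4 kcal/mol higher than counted from the separated molecules. Keep basis-set superposition in mind: with a double-zeta basis, partners that sit close use each other's basis functions, so the complex and the saddle point both come out a few kcal/mol too low relative to the separated molecules.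

Now hold the structures fixed and change the method. With the saddle point and the minima on both sides kept as optimised at B3LYP-D3(BJ)/def2-SVP, the barrier in electronic energy above the separated molecules in the gas phase comes to 14.5 kcal/mol at B3LYP-D3(BJ)/def2-SVP, 16.5 kcal/mol at B3LYP-D3(BJ)/def2-TZVP, 16.9 kcal/mol at M06-2X/6-31G(d) and 18.7 kcal/mol at ωB97M-V/def2-TZVP. Each step along that list can be read against the starting method. Set against B3LYP-D3(BJ)/def2-SVP, B3LYP-D3(BJ)/def2-TZVP//B3LYP-D3(BJ)/def2-SVP raises the barrier, counted from the separated molecules, by 2.0 kcal/mol, both in electronic energy in the gas phase. Likewise, set against B3LYP-D3(BJ)/def2-SVP, M06-2X/6-31G(d)//B3LYP-D3(BJ)/def2-SVP raises the barrier, counted from the separated molecules, by 2.4 kcal/mol, both in electronic energy in the gas phase.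

Last comes the medium. Going from the gas phase to a conductor-like polarizable continuum model of acetonitrile at B3LYP-D3(BJ)/def2-SVP, in electronic energy, lowers the barrier, counted from the separated molecules, by 1.4 kcal/mol, and going from the gas phase to the SMD (solvation model based on density) continuum model of acetonitrile at B3LYP-D3(BJ)/def2-SVP, in electronic energy, lowers the barrier, counted from the separated molecules, by 2.7 kcal/mol. Going from the gas phase to a conductor-like polarizable continuum model of toluene at B3LYP-D3(BJ)/def2-SVP, in electronic energy, moves the barrier, counted from the separated molecules, by 0.6 kcal/mol, which counts as about the same, and going from the gas phase to the SMD (solvation model based on density) continuum model of toluene at B3LYP-D3(BJ)/def2-SVP, in electronic energy, lowers the barrier, counted from the separated molecules, by 1.2 kcal/mol.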